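`CC/[CH:6]=[N+:7](/C)[CH2-:1].C[C:5](C)=[CH2:2]`

Five atoms, C1, N7, C6, C5 and C2, make up the ring of the reacting atoms at the saddle point of this step: `CC/[CH:6]=[N+:7](/C)[CH2-:1].C[C:5](C)=[CH2:2]>>CC[C@H:6]1[N:7](C)[CH2:1][CH2:2][C:5]1(C)C`. The step drawn here, read from left to right, is a 1,3-dipolar cycloaddition of an azomethine ylide to an alkene. The ylide `[CH2-:1]/[N+:7](C)=[CH:6]\CC` is a chain of three atoms, C1, N7 and C6. C1 is a methylene end with a formal negative charge, singly bonded to N7. N7 carries a formal positive charge and a methyl group, and it is double-bonded to C6. C6 bears one hydrogen and an ethyl group. The alkene `[CH2:2]=[C:5](C)C` is isobutene: its double bond C5-C2 joins C2, a methylene end, to C5, which bears two methyl groups. On the ylide's side, the methylene end C1 bonds to the alkene's methylene end C2, and C1-C2 is a new bond. At the other end of the ylide, C6-C5 is a new bond between the two substituted carbons. C6-N7 drops to a single bond, and C5-C2 drops to a single bond. The product `CC[C@H:6]1[N:7](C)[CH2:1][CH2:2][C:5]1(C)C` is a pyrrolidine with no formal charges, a saturated five-membered ring holding one nitrogen; C5 is a quaternary ring carbon, and C6 is a stereocentre.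

The class here is one where two molecules meet at the saddle point; the barriers stand above the separated molecules, and B3LYP-D3(BJ)/def2-SVP supplied energies, geometries and harmonic frequencies, for ideal gases at 298.15 K, 1 atm each. From electronic to Gibbs free energy a barrier adds three changes: zero-point energy, thermal enthalpy, and entropy times minus the temperature. This step has an electronic barrier of 2.2 kcal/mol; in free energy it stands at 17.9 kcal/mol: a correction of +15.7 kcal/mol. Taken alone the entropy term amounts to +14.3 kcal/mol; joining two freely moving molecules into one unit at the saddle point trades translation and rotation for vibration. 170 of this class's steps give a median correction of +14.3 kcal/mol; their middle four fifths span +13.3 kcal/mol to +15.2 kcal/mol; the step told here lies over that range. A margin of 1.0 kcal/mol around the electronic barrier plus 14.3 kcal/mol took in at least four in five of these steps: keep it for a further step. This step's own sum, 16.5 kcal/mol, misses the computed 17.9 kcal/mol by 1.4 kcal/mol: outside the margin.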